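Study notes on one step, drawn with labels: `C[C:8](=[C:1](N)N)/[C:2](N)=[CH:7]\C>>C[C:8]1=[C:2](N)[CH:7](C)[C:1]1(N)N`.

The forecaster thought of a thermal electrocyclic ring closure on seeing these structures. It pictured the diene running from C1 through C8 and C2 to C7 twisting until its two ends, C1 and C7, meet. It also pictured the pi system contracting to one double bond between C8 and C2.

Here is what the drawing alone says. C1 carries two amino groups and C2 carries one. C8 carries a methyl group, and C7 carries a methyl group and one hydrogen. C1-C7 forms as the new bond and closes a four-membered ring. C1-C8 drops to a single bond, C2-C8 rises to a double bond, and C2-C7 drops to a single bond. In the ring as drawn, C1 keeps both amino groups and has no double bond left, while C2 keeps its amino group on the ring double bond.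

Next comes the reasoning toward the energy. The forecaster judged the closure to be uphill, since a diene going over to a four-membered ring should already cost energy. It expected a further cost at C1, where the two amino groups should lose their donation into the diene once that carbon turns saturated. The amino group on C2 should stay in conjugation with the new double bond and should recover a small part of that cost. The forecaster reasoned that the diamino end would polarise the diene and soften the climb somewhat. The forecaster concluded that the uphill character should outweigh this softening and should set the height of the barrier.

The reasoning on the shape of the saddle point came from the same place. The forecaster expected a late transition state because the step should be uphill. It expected the forming C1-C7 bond to be fairly short by then, with the geometry of the ring largely in place.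

Now the calculation, with one convention to fix before any energy: barriers are counted from the minimum at the reactant end of the path; unless something else is named they are given in electronic energy, in the gas phase, at M06-2X/def2-TZVP//B3LYP-D3(BJ)/def2-SVP.

Which way does the closure go in energy? The calculation arrives at a reaction energy of 11.4 kcal/mol in electronic energy between the minima at the two ends of the path at M06-2X/def2-TZVP//B3LYP-D3(BJ)/def2-SVP in the gas phase.

What connects the two minima? The stationary point between them has a single imaginary frequency of 375i cm-1. Along the path the bonds change in one stage.

How high is the climb? Keeping the structures of the saddle point and of the minima on both sides as B3LYP-D3(BJ)/def2-SVP gave them, the barrier in electronic energy above the minimum at the reactant end of the path in the gas phase is 41.0 kcal/mol at B3LYP-D3(BJ)/def2-SVP, 43.1 kcal/mol at ωB97M-V/def2-TZVP and 44.9 kcal/mol at M06-2X/def2-TZVP. The blind forecast of 40.0 kcal/mol for the barrier in electronic energy above the minimum at the reactant end of the path at M06-2X/def2-TZVP//B3LYP-D3(BJ)/def2-SVP in the gas phase lies 4.9 kcal/mol under the calculated value.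

How close do the two ends of the chain come? For the new bond the optimised structures have a C1-C7 distance of 1.60 Å at the product end of the path and a C1-C7 distance of 2.25 Å at the transition state. The forecast of 2.12 Å for C1-C7 is 0.13 Å shorter than the calculated value and counts as a hit.

How far has the bonding moved at the saddle point? The charges are IAO charges and the bond orders are of Wiberg's kind, in the IAO basis, at B3LYP-D3(BJ)/def2-SVP. The forming bond reaches a bond order of 0.42 for C1-C7 at the transition state. C1-C7 stands at 44% of its change in bond order. The three bonds along the old diene chain stand at a bond order of 1.14 for C1-C8, a bond order of 1.48 for C2-C8 and a bond order of 1.22 for C2-C7. The blind forecast that the transition state would be late does not hold: the saddle point is central.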